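Bonds to make and bonds to break, by atom label, come straight off the drawing: `C=C/[CH:8]=[N+:5](/C)[O-:2].C1[CH:4]=[CH:6]1>>C=C[C@@H:8]1[N:5](C)[O:2][C@H:6]2C[C@@H:4]12`. The step drawn here, read from left to right, is a 1,3-dipolar cycloaddition of a nitrone to an alkene. C8-C4 and O2-C6 are the two bonds to make, and no bond has to be cut outright. C8-N5 drops to a single bond, and so does C4-C6. Two molecules stand on the left. The first is an open-chain nitrone: C8 carries one hydrogen and a vinyl group, N5 carries a methyl group and a formal positive charge, and O2 carries a formal negative charge. The second is cyclopropene, a three-membered ring in which C4 and C6 share the double bond and a methylene group bridges them. Each of these two carbons carries one hydrogen. One neutral molecule with two rings stands on the right: a five-membered ring of C8, N5, O2, C6 and C4, and a three-membered ring of C4, C6 and the methylene group, with C4 and C6 shared by both rings. C8, C6 and C4 are drawn with defined stereochemistry. Each reaction energy is taken between the separate, relaxed molecules of the two sides; electronic energies in the gas phase are used throughout; both levels are run on one set of geometries, from B3LYP-D3(BJ)/def2-SVP. From B3LYP-D3(BJ)/def2-SVP to ωB97M-V/def2-TZVP this step's reaction energy goes from -47.3 kcal/mol to -53.0 kcal/mol; the shift is -5.7 kcal/mol. Within the class, over 482 counted steps, the median shift is -3.8 kcal/mol and eight of ten fall between -6.0 kcal/mol and -2.4 kcal/mol; this step, one of those counted, lies inside that span. On a further step of the class, take 3.8 kcal/mol off its reaction energy at B3LYP-D3(BJ)/def2-SVP to estimate the one at ωB97M-V/def2-TZVP; the margin is 2.2 kcal/mol, that span's farthest reach from its median; the margin tells how well the one level can stand in for the other in this class, not how accurate either is. Worked on this step, -47.3 kcal/mol less 3.8 kcal/mol makes -51.1 kcal/mol, against -53.0 kcal/mol at ωB97M-V/def2-TZVP; 1.9 kcal/mol apart, inside the margin.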